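`c1cc(-c2no[n+](c2[S:3](=O)(=O)[CH2:6][C:4]([N:7]([CH3:1])[CH3:2])=[O:5])[O-])ccc1`

Two rings first. A benzene ring sits on a five-membered ring of two carbons, two nitrogens and one oxygen, and a single bond between carbons joins them. One ring nitrogen carries an extra oxygen. The ring carbon beside that nitrogen holds the sulfonyl sulfur S3. From there S3-C6 leads through a methylene to the carbonyl carbon C4. I write out the whole molecule: `c1cc(-c2no[n+](c2[S:3](=O)(=O)[CH2:6][C:4]([N:7]([CH3:1])[CH3:2])=[O:5])[O-])ccc1`. I look at the moving part, C4-N7. It ties the carbonyl carbon to a nitrogen bearing the methyls C1 and C2. What happens here is a turn about the bond from carbon to nitrogen in a tertiary amide. My numbers all have one origin. Behind energies and structures stands the neural network potential OrbMol v2. I track one thing through the turn. The side of O5 is held by C2 at the start and by C1 at the end.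

The forecaster read C4-N7 as an amide bond with partial double character, the lone pair on N7 feeding into the carbonyl. Turning the dimethylamino group broke that overlap, it reasoned, and the barrier was mostly lost resonance, at the gas-phase price of a simple dimethyl amide. It saw the sulfonyl group on C6 pull electrons through the methylene, which made C4 hungrier and strengthened the donation from N7, adding a little. It also saw the sulfonylmethyl arm crowd the methyl group beside it at the start, a strain that eased at the saddle point and took a little away. It judged that these two nearly cancelled. C1 and C2 were chemically identical, it noted, so the motion only exchanged them and any energy difference had to come from how the arm and the polar ring sat, which pointed to a tiny positive number. At the transition state it pictured N7 going pyramidal and the axis stretching toward a single bond.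

Now the calculation speaks, and I take the energies in order. Barriers start from the starting minimum, in gas-phase electronic energy. The climb comes to a 16.4 kcal/mol barrier. The barrier belongs to one initial conformer. The forecast of 17.0 kcal/mol for the barrier proved 0.6 kcal/mol too high. Counted from the start, the final form is 4.8 kcal/mol higher. The final form then faces 11.6 kcal/mol for the reverse step. The guess for end minus start, 0.2 kcal/mol, was 4.6 kcal/mol too low. I go back to the drawing for this one. The drawing makes C2 and C1 equivalent: the two ends differ only in how the rest is folded.

Now I walk the atoms along the path. I begin at the bond that turns. C4-N7 is 1.35 Å at the start, 1.43 Å in the transition state and 1.36 Å at the end. On the axis at the transition state the forecaster offered 1.45 Å, which is 0.02 Å too long. The carbonyl comes next. C4-O5 goes from 1.22 Å through 1.20 Å at the saddle to 1.21 Å. Then I count around the atom that carries the methyls. The sum of the three bond angles at N7 moves from 359° through about 330° at the saddle to 357°. I follow those methyls through the turn. The torsion O5-C4-N7-C1 moves from about -170° through 66° at the transition state to about 0°. At the saddle point the torsion O5-C4-N7-C2 comes to -57°; it is about -5° at the start and about -160° at the end. At the saddle point both groups on N7 lean toward O5, one on each face of the carbonyl plane. Only one of the two paths over the top was calculated. The side arm has its own story. C4-C6 turns as well on the way. The dihedral angle N7-C4-C6-S3 runs from about -85° through 56° at the transition state to about 80°. At the saddle point C4-C6 is 1.52 Å; it is 1.53 Å at the start and 1.53 Å at the end. I end with the footing of every number here. The potential imitates ωB97M-V with def2-TZVPD.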